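The step as drawn is `C[C:9]#[N+:1][CH2-:4].CC(C)(C)[C:5]#[C:8]C>>CC(C)(C)[C:5]1=[C:8](C)[CH2:4][N:1]=[C:9]1C`. The forecaster reasoned at the very start that the carbanion carbon C4 would be the atom to watch. The step drawn here, read from left to right, is a 1,3-dipolar cycloaddition of a nitrile ylide to an alkyne. Partner A is `[CH2-:4][N+:1]#[C:9]C`, which bears N1, C4 and C9, and partner B is `C[C:8]#[C:5]C(C)(C)C`, which bears C5 and C8. C4 and C9 are the two ends of the dipole in partner A, and C5 and C8 are the triple-bonded carbons of partner B. Two bonds must form, C4-C8 and C9-C5.

Must those two bonds form evenly? The forecaster argued that nothing would force them to. It reasoned that partner A should be a strongly nucleophilic dipole with its highest occupied orbital concentrated on C4, a placement that is probably mistaken, since in a simple nitrile ylide that orbital spans both ends and is usually larger on the nitrile carbon, here C9. The forecaster judged partner B a plain dialkyl alkyne with no activating group, and it expected the pair on C4 to push into the antibonding orbital of that alkyne. C4-C8 was therefore expected to be the tighter contact at the transition state. C5 bears the tert-butyl group and C9 a methyl group. The forecaster thought that bringing these two atoms together would be the awkward part of the approach, and that C9-C5 should stay much longer than C4-C8.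

And how high is the climb? The forecaster judged the step strongly exothermic, and it inferred that the transition state should be early with only modest bond formation. It reasoned that the unactivated alkyne would raise the barrier somewhat, and it expected the tert-butyl group to add a small penalty.

What does the saddle point itself look like? The optimised structure has C9-C5 measuring 2.55 Å at the transition state. The forecast of 2.60 Å for C9-C5 came out 0.05 Å too long, which counts as a hit. The same structure has C4-C8 measuring 2.42 Å. The forecast of 2.20 Å for C4-C8 came out 0.22 Å too short. How short do these distances have to get in the end? Next comes C9-C5 measuring 1.50 Å at the product end of the path, and then C4-C8 measuring 1.50 Å.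

What do the frontier orbitals of the two molecules offer? Partner A has the HOMO of partner A at -5.3 eV at B3LYP-D3(BJ)/def2-SVP and the LUMO of partner A at -0.1 eV at B3LYP-D3(BJ)/def2-SVP. Partner B has the HOMO of partner B at -6.8 eV at B3LYP-D3(BJ)/def2-SVP and the LUMO of partner B at 1.4 eV at B3LYP-D3(BJ)/def2-SVP. The gap from the HOMO of partner A to the LUMO of partner B at B3LYP-D3(BJ)/def2-SVP, 6.8 eV, and the gap from the HOMO of partner B to the LUMO of partner A at B3LYP-D3(BJ)/def2-SVP, 6.6 eV, are about the same.

The height of the climb is the next thing to pin down, and a height needs a stated reference. Here the level is ωB97M-V/def2-TZVP//B3LYP-D3(BJ)/def2-SVP in the gas phase, energies are told in electronic energy and a barrier is measured from the complex of the two partners, save where something else is named. The calculation gives a barrier that comes to 14.6 kcal/mol above the complex of the two partners, in electronic energy at ωB97M-V/def2-TZVP//B3LYP-D3(BJ)/def2-SVP in the gas phase. The blind forecast of 13.0 kcal/mol for the barrier in electronic energy above the complex of the two partners at ωB97M-V/def2-TZVP//B3LYP-D3(BJ)/def2-SVP in the gas phase came out 1.6 kcal/mol too low, which counts as a hit. How much energy does the whole step release? The path closes with a reaction energy of -85.4 kcal/mol between the minima at the two ends of the path, in electronic energy at ωB97M-V/def2-TZVP//B3LYP-D3(BJ)/def2-SVP in the gas phase.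

Distance alone leaves open how much bonding exists at the saddle point, so the bond orders come next. By bond order is meant the Wiberg bond order in the IAO basis, by charge the IAO charge, at B3LYP-D3(BJ)/def2-SVP. The new bonds show a C9-C5 bond order of 0.19 at the transition state and a C4-C8 bond order of 0.21. What of the bonds that the partners bring with them? The same geometry carries a C5-C8 bond order of 2.57 and a C4-N1 bond order of 1.46. Measured against the whole change, C9-C5 stands at 18% of its change in bond order, and C4-C8 stands at 21% of its change in bond order. At the transition state, C4-C8 and C9-C5 are about equally far along. Is there any intermediate stop on the way? The path runs in one stage. On average the two forming bonds stand at 20% of their change in bond order at the transition state. The blind forecast that the transition state would be early holds: the saddle point is early.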